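I look at the reactants and the product as drawn: `c1(ccc(cc1)-c1[c:7](onc1-c1ccc(NC(=O)C)cc1)[CH2:9])OC.c1c(cccc1)S(=O)(=O)[CH:2]=[CH2:3]>>S([CH:2][CH2:3][CH2:9][c:7]1c(-c2ccc(OC)cc2)c(-c2ccc(NC(=O)C)cc2)no1)(c1ccccc1)(=O)=O`

The forecaster thought that the radical at C9 would be delocalised into the ring, much like a benzylic radical. It reasoned that this delocalisation would be lost on addition, so C9 should be less reactive than a simple alkyl radical.

The step is an addition of a carbon radical to an alkene with an acceptor group.

I read the drawing. C9 is bonded to ring atom C7. C3 is the terminal carbon of the phenyl vinyl sulfone, and C2 carries the sulfur. C9-C3 is the new bond. C3-C2 falls to a single bond. The product has its radical centre on C2, next to the sulfonyl group.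

The forecaster expected the sulfonyl group to lower the acceptor orbital of the alkene. It reasoned that charge would flow from the radical toward the sulfone, and that this would give polar assistance. The new radical at C2 should gain only modest stabilisation from the sulfonyl group. The forecaster expected a moderately exothermic step, since a stabilised radical would become a less stabilised one. That should put the barrier above those of alkyl radicals. It also reasoned that the partners would give up contacts between their rings and the sulfone, and that this loss would add to the barrier. The forecaster concluded that the transition state would be slightly later than for reactive alkyl radicals.

I turn to the calculation now.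

Energies and coordinates stem from the neural network potential OrbMol v2.

Numbers mean gas-phase electronic energy, measured from the complex of both partners.

I want the height of the step. I write down a 15.5 kcal/mol barrier. The barrier starts from one arrangement and conformer of the partners, and a lower one may exist.

The blind guess of 10.0 kcal/mol for the barrier came out 5.5 kcal/mol too low.

Next comes the balance of the step. I note a reaction energy that comes to -11.4 kcal/mol between the two end minima.

Now the geometry, one picture at a time. The reactant picture has C3-C2 measuring 1.32 Å at the start of the path and C7-C9 measuring 1.37 Å at the path's reactant end. The product picture has a C3-C2 length of 1.48 Å in the path's last minimum, C7-C9 measuring 1.49 Å at the path's product end and C9-C3 measuring 1.54 Å at the path's end. The saddle point shows C3-C2 of length 1.36 Å at the saddle and C7-C9 measuring 1.42 Å at the saddle.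

One distance remains. There I read C9-C3 measuring 2.15 Å at the saddle point.

The guess of 2.27 Å for C9-C3 ended up 0.12 Å too long. The potential aims to copy ωB97M-V with def2-TZVPD.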